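Stay with the drawing for a moment, before any number comes in. The diene is `CO[C:5]([CH:2]=[CH2:7])=[CH2:9]`: a methoxy group sits on the inner carbon C5, C9 is the methylene end bonded to C5, and C7 is the methylene end bonded to C2. The other partner is `C[C:3](C=O)=[CH2:6]`: C3 carries a methyl group and a formyl group, and C6 is a methylene end with neither.

Which bonds can form? You have two ways of joining the ends. In the para pairing, C7-C3 and C9-C6 form: `CO[C:5]([CH:2]=[CH2:7])=[CH2:9].C[C:3](C=O)=[CH2:6]>>CO[C:5]1=[CH:2][CH2:7][C@:3](C)(C=O)[CH2:6][CH2:9]1`. In the meta pairing, C7-C6 and C9-C3 form: `CO[C:5]([CH:2]=[CH2:7])=[CH2:9].C[C:3](C=O)=[CH2:6]>>CO[C:5]1=[CH:2][CH2:7][CH2:6][C@@:3](C)(C=O)[CH2:9]1`. In both pairings C2-C5 rises to a double bond, while C7-C2, C5-C9 and C3-C6 each drop to a single bond. Each pairing closes a six-membered ring; the endo paths end in `COC1=CC[C@](C)(C=O)CC1` on the para side and `COC1=CCC[C@@](C)(C=O)C1` on the meta side. Each pairing can run endo or exo, and that gives four paths from the same two molecules: endo para, endo meta, exo meta and exo para.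

What would you guess from the structures alone? The forecaster reasoned that the methoxy group on C5 would push electron density toward C9. It thought that the aldehyde group would pull density out of C6. The forecaster judged that the polarization of the diene would favour the para pair. It reasoned that the meta pair would complete the ring with a weaker match, and that both meta paths should lie higher. The forecaster thought that the attraction of the aldehyde to the diene would be weak. It expected that the methyl group on the inside would be the more relaxed arrangement at C3. It reasoned that the exo path would lie below the endo path in each pair, and that the gap between para and meta should be the larger one.

Now the energies. The setting, unless another is named: electronic energy, ωB97M-V/def2-TZVP//B3LYP-D3(BJ)/def2-SVP, the gas phase, with a barrier measured from the separated molecules. The blind forecast that the barriers would rise in the order the exo para path, the endo para path, the exo meta path and the endo meta path does not hold: in rising order of the barrier in electronic energy above the separated molecules at ωB97M-V/def2-TZVP//B3LYP-D3(BJ)/def2-SVP in the gas phase: the endo para path, 18.1 kcal/mol; the exo para path, 20.9 kcal/mol, and the endo meta path, 21.2 kcal/mol, and the exo meta path, 21.6 kcal/mol, about the same.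

Take the para pair, where both shapes end in the same product. The barrier in electronic energy above the separated molecules at ωB97M-V/def2-TZVP//B3LYP-D3(BJ)/def2-SVP in the gas phase of the exo para path lies 2.8 kcal/mol above that of the endo para path. In the calculation, the endo para path is favoured over the exo para path, of the paths computed. And the meta paths, set against that same reference? The barrier in electronic energy above the separated molecules at ωB97M-V/def2-TZVP//B3LYP-D3(BJ)/def2-SVP in the gas phase of the endo meta path lies 3.1 kcal/mol above that of the endo para path. The barrier in electronic energy above the separated molecules at ωB97M-V/def2-TZVP//B3LYP-D3(BJ)/def2-SVP in the gas phase of the exo meta path lies 3.5 kcal/mol above that of the endo para path. Across the four you have a range of 3.5 kcal/mol between the lowest and the highest value of the barrier in electronic energy above the separated molecules at ωB97M-V/def2-TZVP//B3LYP-D3(BJ)/def2-SVP in the gas phase in the series. And the products at the end of each path? In rising order of the reaction energy in electronic energy between the separate, relaxed molecules of the two sides at ωB97M-V/def2-TZVP//B3LYP-D3(BJ)/def2-SVP in the gas phase: the endo meta path, -43.4 kcal/mol, and the exo meta path, -43.4 kcal/mol, and the endo para path, -43.2 kcal/mol, and the exo para path, -43.2 kcal/mol, about the same.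

Now walk to each transition state. By bond order is meant the Wiberg bond order in the IAO basis, at B3LYP-D3(BJ)/def2-SVP. The endo para path shows lengths of 2.88 Å for C7-C3 and 2.09 Å for C9-C6 at the transition state of the endo para path, and at the transition state of the endo para path, C7-C3 is less advanced than C9-C6. On average the two forming bonds stand at 27% of their change in bond order at the transition state of the endo para path.

Turn to the endo meta path, where the new bonds are C7-C6 and C9-C3. Its saddle point has lengths of 2.00 Å for C7-C6 and 2.62 Å for C9-C3 at the transition state of the endo meta path. At the transition state of the endo meta path, C7-C6 is further along than C9-C3, and on average the two forming bonds stand at 35% of their change in bond order at the transition state of the endo meta path.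

What about its exo partner? Here you find lengths of 1.99 Å for C7-C6 and 2.61 Å for C9-C3 at the transition state of the exo meta path. At the transition state of the exo meta path, C7-C6 is further along than C9-C3, and on average the two forming bonds stand at 36% of their change in bond order at the transition state of the exo meta path.

The exo para path brings you back to C7-C3 and C9-C6, with lengths of 2.79 Å for C7-C3 and 1.98 Å for C9-C6 at the transition state of the exo para path. C9-C6 is further along than C7-C3 at the transition state of the exo para path, and on average the two forming bonds stand at 34% of their change in bond order at the transition state of the exo para path.

How evenly do the two bonds form on each path? In rising order of the synchronicity at the transition state: the endo para path, 0.41; the exo para path, 0.48; the endo meta path, 0.57, and the exo meta path, 0.60, about the same. And where on the path do these saddle points stand? The transition state is early in all four paths.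

Finally, look at the energies from the method that produced the geometries. Here you have a barrier on the endo para path of 9.2 kcal/mol in electronic energy above the separated molecules at B3LYP-D3(BJ)/def2-SVP in the gas phase. Beside it stands a barrier on the endo meta path of 13.3 kcal/mol in electronic energy above the separated molecules at B3LYP-D3(BJ)/def2-SVP in the gas phase. Then comes a barrier on the exo meta path of 13.8 kcal/mol in electronic energy above the separated molecules at B3LYP-D3(BJ)/def2-SVP in the gas phase. The series closes with a barrier on the exo para path of 12.6 kcal/mol in electronic energy above the separated molecules at B3LYP-D3(BJ)/def2-SVP in the gas phase.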